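Faced with `C[O:5][C:6]CC(F)F.C[SiH3:3]>>C[O:5][C@@H:6](CC(F)F)[SiH2:3]C`, the forecaster thought at once of the oxygen O5 and its lone pair, which should feed the empty p orbital on C6. The forecaster concluded that this donation should leave a stabilized carbon centre. The forecaster reasoned that the difluoroethyl chain would pull some electron density away and keep that centre reactive, and that the oxygen would still dominate.

The step drawn here, read from left to right, is an insertion of a singlet carbene into the Si-H bond of a hydrosilane.

Partner A is `C[O:5][C:6]CC(F)F`, which bears O5 and C6, and partner B is `C[SiH3:3]`, which bears Si3 and H3. As drawn, C6 in partner A has two neighbours, O5 and the methylene carbon of a chain that ends in two fluorines. Si3 in partner B bears a methyl group and three hydrogens, one of them H3. In the product, C6 bears O5, the chain, Si3 and the former H3, and Si3 keeps its methyl group and two hydrogens. C6-Si3 and C6-H3 form, and Si3-H3 breaks.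

What should the approach look like? The forecaster pictured partner B as a donor of hydridic H3. The empty p orbital on C6 should accept H3 at the start, and C6-Si3 should close only once H3 had largely migrated. The forecaster expected a fairly advanced C6-H3 contact at the saddle point, with C6-Si3 still long.

How high should the barrier be? The forecaster reasoned that stabilization by oxygen should put the barrier above that of an unstabilized carbene. It reasoned that the silicon-hydrogen bond would give up its hydrogen willingly, and that the methyl group on silicon would help. From these two pulls the forecaster inferred a figure for the climb in free energy above the complex of the two partners.

Where on the path should the saddle point lie? The forecaster argued that a bond-forming step of this kind should release energy. It concluded that the transition state should stand early.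

What does the calculation make of the path as a whole? The path runs in two stages through a single transition state, with no minimum between them.

Start with the bond that breaks. The path opens with an Si3-H3 distance of 1.49 Å at the reactant end of the path, and next comes an Si3-H3 distance of 1.54 Å at the transition state.

How far apart are carbon and silicon at the saddle point? The new bond ends with a C6-Si3 distance of 1.92 Å at the product end of the path, and the optimised saddle point has a C6-Si3 distance of 2.27 Å at the transition state. The forecast of 2.65 Å for C6-Si3 came out 0.38 Å too long.

The other new bond runs to the migrating hydrogen. Here the calculation arrives at a C6-H3 distance of 1.11 Å at the product end of the path, and the saddle point carries a C6-H3 distance of 1.98 Å at the transition state. The forecast of 1.55 Å for C6-H3 came out 0.43 Å too short.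

The next question concerns the electrons shared between these atoms. The bond orders are of Wiberg's kind, in the IAO basis and the charges are IAO charges, at B3LYP-D3(BJ)/def2-SVP. The saddle point has C6-Si3 with a bond order of 0.38 at the transition state and C6-H3 with a bond order of 0.18. Beside them stand Si3-H3 with a bond order of 0.74 and O5-C6 with a bond order of 1.34.

How far has each bond come on its own scale? C6-Si3 has made 41% of its change in bond order, C6-H3 has made 19% of its change in bond order and Si3-H3 has made 22% of its change in bond order. Among the three, at the transition state, C6-Si3 is further along than C6-H3 and at the transition state, C6-Si3 is further along than Si3-H3. The blind forecast that C6-H3 would run ahead of C6-Si3 does not hold at the saddle point. Si3-H3 and C6-H3 are about equally far along at the transition state. On average the three forming and breaking bonds stand at 27% of their change in bond order at the transition state, and the step has a synchronicity of 0.74 at the transition state. The blind forecast that the transition state would be early holds: the saddle point is early.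

Does charge shift on the way to the saddle point? The carbon has -0.04 e on C6 at the reactant end of the path and then 0.00 e on C6 at the transition state. The silicon has 0.63 e on Si3 at the reactant end of the path and then 0.67 e on Si3 at the transition state. The hydrogen has -0.13 e on H3 at the reactant end of the path and then -0.11 e on H3 at the transition state.

Which pair of frontier orbitals stands closer? Partner A has the HOMO of partner A at -5.8 eV at B3LYP-D3(BJ)/def2-SVP and the LUMO of partner A at -1.2 eV at B3LYP-D3(BJ)/def2-SVP. Partner B has the HOMO of partner B at -8.9 eV at B3LYP-D3(BJ)/def2-SVP and the LUMO of partner B at 1.0 eV at B3LYP-D3(BJ)/def2-SVP. Across the two partners, the gap from the HOMO of partner B to the LUMO of partner A at B3LYP-D3(BJ)/def2-SVP, 7.8 eV, is larger than the gap from the HOMO of partner A to the LUMO of partner B at B3LYP-D3(BJ)/def2-SVP, 6.8 eV.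

Last comes the energy of the step. The level is ωB97M-V/def2-TZVP//B3LYP-D3(BJ)/def2-SVP in the gas phase and the energies are given in free energy (harmonic, 1 M), unless something else is named; a barrier is counted from the complex of the two partners. The step comes with a -55.6 kcal/mol reaction energy in free energy (harmonic, 1 M) between the minima at the two ends of the path at ωB97M-V/def2-TZVP//B3LYP-D3(BJ)/def2-SVP in the gas phase. Reaching the saddle point takes a barrier in free energy (harmonic, 1 M) above the complex of the two partners at ωB97M-V/def2-TZVP//B3LYP-D3(BJ)/def2-SVP in the gas phase that comes to 8.4 kcal/mol. The blind forecast of 9.0 kcal/mol for the barrier in free energy (harmonic, 1 M) above the complex of the two partners at ωB97M-V/def2-TZVP//B3LYP-D3(BJ)/def2-SVP in the gas phase came out 0.6 kcal/mol too high, which counts as a hit.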